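Here is today's reaction, so keep your eye on the labels: `N#C[C:1]1=[CH:4][CH:5]=[CH:9]CC1.CC(=O)[C:6]#[CH:3]>>CC(=O)[C:6]1=[CH:3][C@@:1]2(C#N)CC[C@@H:9]1[CH:5]=[CH:4]2`. Which bonds have to be made? C1-C3 forms, and C9-C6 forms. Which bonds have to be broken? Check the drawing and you find that no pair of bonded atoms comes apart; the change lies in the bond orders. C1-C4 drops to a single bond, and C5-C9 drops to a single bond. C4-C5 rises to a double bond. C3-C6 is drawn triple on the left and double on the right. Now look at the substituents. C1 carries the cyano group, C6 carries the acetyl group, and C3 carries a hydrogen. C1 and C9 are the two ends of the diene, and C3 and C6 are the two carbons of the alkyne.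

The step drawn here, read from left to right, is a Diels-Alder reaction with an alkyne as the dienophile. Turning an acyl group about its bond to the alkyne carbon can give more than one saddle point, and only one of them is given here, so its barrier is not shown to be the lowest; in a check of twelve reactions of ester and ketone alkynes (b3lyp-d3bj with def2-svp, three starts each, one group turned) two or three were found, the next about as high as the lowest on ten.

At the saddle point the reacting atoms form a ring of six atoms. That saddle point and the minima on both sides were optimised at B3LYP-D3(BJ)/def2-SVP. Every other level in this case is a single point on those geometries. So you have some questions to put. What does each of the other levels do to the barrier, and by how much? What barrier stands at each level? And what reaction energy does each level give? The level is B3LYP-D3(BJ)/def2-SVP in the gas phase, the energies are given in electronic energy and a barrier is counted from the separated molecules, unless something else is named.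

Which level do you take up first? Start with the level whose basis set is the geometry's own. From B3LYP-D3(BJ)/def2-SVP to ωB97X-D/def2-SVP//B3LYP-D3(BJ)/def2-SVP the barrier, counted from the separated molecules, rises by 4.8 kcal/mol; both barriers are in electronic energy in the gas phase. Now keep that functional and change the basis set. From B3LYP-D3(BJ)/def2-SVP to ωB97X-D/6-311+G(d,p)//B3LYP-D3(BJ)/def2-SVP the barrier, counted from the separated molecules, rises by 6.9 kcal/mol; both barriers are in electronic energy in the gas phase. Next, stay with that basis set and change the functional. From B3LYP-D3(BJ)/def2-SVP to M06-2X/6-311+G(d,p)//B3LYP-D3(BJ)/def2-SVP the barrier, counted from the separated molecules, rises by 4.2 kcal/mol; both barriers are in electronic energy in the gas phase. One level remains, with a functional and a basis set of its own. From B3LYP-D3(BJ)/def2-SVP to PBE0-D3(BJ)/def2-TZVP//B3LYP-D3(BJ)/def2-SVP the barrier, counted from the separated molecules, moves by 0.6 kcal/mol: the two values count as about the same; both barriers are in electronic energy in the gas phase.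

So what are the barriers themselves? Take the levels in the order you have just used, beginning from the geometry's own. Your reference is a barrier of 11.9 kcal/mol at B3LYP-D3(BJ)/def2-SVP in the gas phase, in electronic energy, above the separated molecules. The first of the other levels gives a barrier of 16.7 kcal/mol at ωB97X-D/def2-SVP//B3LYP-D3(BJ)/def2-SVP in the gas phase, in electronic energy, above the separated molecules. The second gives a barrier of 18.8 kcal/mol at ωB97X-D/6-311+G(d,p)//B3LYP-D3(BJ)/def2-SVP in the gas phase, in electronic energy, above the separated molecules. For the third you write down a barrier of 16.1 kcal/mol at M06-2X/6-311+G(d,p)//B3LYP-D3(BJ)/def2-SVP in the gas phase, in electronic energy, above the separated molecules. The last of them gives a barrier of 12.5 kcal/mol at PBE0-D3(BJ)/def2-TZVP//B3LYP-D3(BJ)/def2-SVP in the gas phase, in electronic energy, above the separated molecules.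

Now the reaction energies, level by level and in that order. Your reference this time is a -52.3 kcal/mol reaction energy at B3LYP-D3(BJ)/def2-SVP in the gas phase, in electronic energy, between the separate, relaxed molecules of the two sides. The first of the other levels gives a -58.3 kcal/mol reaction energy at ωB97X-D/def2-SVP//B3LYP-D3(BJ)/def2-SVP in the gas phase, in electronic energy, between the separate, relaxed molecules of the two sides. The second gives a -52.9 kcal/mol reaction energy at ωB97X-D/6-311+G(d,p)//B3LYP-D3(BJ)/def2-SVP in the gas phase, in electronic energy, between the separate, relaxed molecules of the two sides. For the third you write down a -51.9 kcal/mol reaction energy at M06-2X/6-311+G(d,p)//B3LYP-D3(BJ)/def2-SVP in the gas phase, in electronic energy, between the separate, relaxed molecules of the two sides. The last of them gives a -56.8 kcal/mol reaction energy at PBE0-D3(BJ)/def2-TZVP//B3LYP-D3(BJ)/def2-SVP in the gas phase, in electronic energy, between the separate, relaxed molecules of the two sides.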